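What the forecaster could see was the pair of drawn structures, the bonds that change, and the level and medium of the intended calculation; what it could not see was any energy, length or bond order. The starting material is `N[C:2]1=[C:8](O)C[CH:5]=[N:6]N1`, a six-membered ring that holds two double bonds. One of them joins C2, which bears an amino group, to C8, which bears a hydroxyl group. The other joins C5 to N6. A methylene carbon links C8 to C5 on one side of the ring, and a ring nitrogen links N6 to C2 on the other side. In the product `N[C:2]12N[N:6]1[CH:5]1C[C:8]12O` two new bonds cross the ring: C8-C5 forms and C2-N6 forms. C2-C8 drops to a single bond, and C5-N6 drops to a single bond. The four reacting atoms thereby make a four-membered ring. The methylene carbon still bridges C8 and C5 on one edge of it, and the ring nitrogen still bridges C2 and N6 on the opposite edge.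

From this drawing the forecaster reasoned that two double bonds were closing onto each other in a way that has no orbital-allowed route in the ground state. It reasoned that small rings sharing edges would make the product costly, and that the loss of both double bonds would be repaid by no gain in conjugation. The barrier was therefore expected to lie beyond thermal reach. The forecaster argued that the product would sit high above the reactant, and that the ring atoms would have to be pulled toward the cage before bonding could set in; the transition state was accordingly expected to be late. The forecaster thought that the amino and hydroxyl groups would polarize the double bond between C2 and C8. It expected both new bonds to be partly made at the saddle point, with the bond to nitrogen the shorter of the two.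

Geometry comes before energy. The calculation gives 1.49 Å for C8-C5 and 1.96 Å for C2-N6 at the transition state. The forecast that the bond to nitrogen would be the shorter of the two does not hold. For reference, the same two contacts end as C8-C5 measuring 1.51 Å at the product end of the path and C2-N6 measuring 1.46 Å. A convention is needed for what follows: by bond order is meant the Wiberg bond order in the IAO basis, by charge the IAO charge, at B3LYP-D3(BJ)/def2-SVP. In these terms the calculation finds that the bond order of C2-N6 at the transition state, 0.37, is smaller than that of C8-C5, 0.92. Set against the product values, C8-C5 has covered 98% of the way to its product bond order at the transition state, whereas C2-N6 has covered 38% of the way to its product bond order. The calculation also finds that the path has a single stage, and that along the path C2-N6 lags behind C8-C5. The two former double bonds show a C2-C8 bond order of 0.92 at the transition state and a C5-N6 bond order of 1.03. The charges at the ends of the open contact can be followed as well. C2 goes from a charge of 0.08 e on C2 at the reactant end of the path to a charge of 0.34 e on C2 at the transition state. N6 goes from a charge of -0.18 e on N6 at the reactant end of the path to a charge of -0.49 e on N6 at the transition state.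

Now the energies, for which energies are given in electronic energy at M06-2X/def2-TZVP//B3LYP-D3(BJ)/def2-SVP in the gas phase, unless something else is named, and a barrier is counted from the minimum at the reactant end of the path. The calculation gives a 79.3 kcal/mol barrier in electronic energy above the minimum at the reactant end of the path at M06-2X/def2-TZVP//B3LYP-D3(BJ)/def2-SVP in the gas phase. For the step as a whole it gives a reaction energy of 61.7 kcal/mol in electronic energy between the minima at the two ends of the path at M06-2X/def2-TZVP//B3LYP-D3(BJ)/def2-SVP in the gas phase.

The verdicts can then be taken item by item. On the height of the barrier, the blind forecast of 78.0 kcal/mol for the barrier in electronic energy above the minimum at the reactant end of the path at M06-2X/def2-TZVP//B3LYP-D3(BJ)/def2-SVP in the gas phase came out 1.3 kcal/mol too low, which counts as a hit. On the place of the saddle point along the path, the blind forecast that the transition state would be late holds: this is a late transition state. On the carbon-carbon contact, the blind forecast of 2.15 Å for C8-C5 at the transition state came out 0.66 Å too long. On the carbon-nitrogen contact, the forecast of 2.02 Å for C2-N6 came out 0.06 Å too long, which counts as a hit.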